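`CO[C:3](=[O:1])[CH-:9][N+:8]#[C:4]c1cccc([N+](=O)[O-])c1`

Which bonds have to be made and broken along the labelled chain O1, C3, C9, N8, C4 in `CO[C:3](=[O:1])[CH-:9][N+:8]#[C:4]c1cccc([N+](=O)[O-])c1>>CO[c:3]1[o:1][c:4](-c2cccc([N+](=O)[O-])c2)[n:8][cH:9]1`?

As drawn, from left to right, this step is a ring closure of a C-acyl nitrile ylide to an oxazole.

What sits at these atoms in the reactant? C3 is the carbon of a methyl ester group: it carries the double bond to O1, the methoxy group and a single bond to C9. C9 bears one hydrogen and the formal negative charge. N8 bears the formal positive charge, with a single bond to C9 and a triple bond to C4. C4 has two neighbours, N8 and a phenyl ring that carries a nitro group in the meta position.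

Where do the two ends of the chain stand? O1 and C4 are its ends, and the reactant has no bond between them. The chain is open, with five atoms from one end to the other.

What has to be made? C4-O1 forms, and it is the one new bond between the labelled atoms. Nothing has to break outright.

What becomes of the bonds in between? C3-O1 drops to a single bond. C9-C3 rises to a double bond. C4-N8, drawn triple in the reactant, drops to a double bond.

What is new in the product? A five-membered ring, in which O1 bridges C3 and C4. The formal charges on C9 and N8 are gone.

The class here is one where one molecule passes through the saddle point; the barriers stand above the reactant at its lowest located minimum, and B3LYP-D3(BJ)/def2-SVP supplied energies, geometries and harmonic frequencies, for an ideal gas at 298.15 K and 1 atm.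

Three terms lead from the electronic barrier to the free energy of activation: zero-point energy, thermal enthalpy, and minus the temperature times the entropy, each as a change.

A barrier of 7.1 kcal/mol in free energy stands beside this step's electronic barrier of 6.3 kcal/mol: the correction is +0.8 kcal/mol.

Taken alone the entropy term amounts to +1.6 kcal/mol; with one molecule, translation is kept and rotation nearly so, and what changes is vibration.

A median correction of +0.9 kcal/mol comes from 54 counted steps of the class; the range 0.0 kcal/mol to +1.6 kcal/mol covers four of five; the step told here lies inside that range.

With 0.9 kcal/mol added, the electronic barrier met the barrier in free energy within 0.9 kcal/mol in at least four of five counted steps; the same serves for a further step of the class.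

On this step the rule predicts 7.2 kcal/mol, the calculation finds 7.1 kcal/mol, 0.1 kcal/mol away, inside the margin.

How often such an estimate holds was counted on some computed cases of the class; for further cases it may hold less often.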